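In `COC(=O)[C:6]#[N+:4][N-:3]C.CC(C)[C:8]#[CH:1]>>COC(=O)[c:6]1[n:4][n:3](C)[c:8](C(C)C)[cH:1]1`, the ester group sits on C6, a methyl group on N3 and an isopropyl group on C8, while C1 carries a hydrogen. C6-C1 and N3-C8 are the two bonds that form, and they close a five-membered ring in the product, where the methyl group on N3 stands beside the isopropyl group on C8. C6-N4 and C1-C8 are both drawn as triple bonds on the left.

As drawn, from left to right, this step is a 1,3-dipolar cycloaddition of a nitrile imine to an alkyne.

From these structures alone, one would expect the ester group to decide the electronic match. The forecaster reasoned that this group would withdraw electron density from the dipole and that this would suit a pairing with an alkyl-substituted alkyne. The forecaster reasoned that the larger orbital coefficient and the smaller demand for room should fall on the same ends. It expected the methyl and isopropyl groups on adjacent atoms to cost a little. The forecaster judged the dipole reactive and still expected a real barrier. The forecaster reasoned that two triple bonds and a high-energy dipole would become an aromatic heterocycle with two new sigma bonds. It expected a strongly exothermic step, and it thought alkene partners would deliver less.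

How high does the step climb? The energies below share one convention, the setting, unless another is named: electronic energy, ωB97M-V/def2-TZVP//B3LYP-D3(BJ)/def2-SVP, the gas phase, with a barrier measured from the separated molecules. The calculation gives an 8.0 kcal/mol barrier in electronic energy above the separated molecules at ωB97M-V/def2-TZVP//B3LYP-D3(BJ)/def2-SVP in the gas phase. The blind forecast of 11.0 kcal/mol for the barrier in electronic energy above the separated molecules at ωB97M-V/def2-TZVP//B3LYP-D3(BJ)/def2-SVP in the gas phase lies 3.0 kcal/mol over the calculated value.

A second starting point is the complex that the partners form, and from there the climb comes out as an 11.5 kcal/mol barrier in electronic energy above the complex of the two partners at ωB97M-V/def2-TZVP//B3LYP-D3(BJ)/def2-SVP in the gas phase. Counted from the complex of the two partners the barrier in electronic energy at B3LYP-D3(BJ)/def2-SVP in the gas phase is 5.8 kcal/mol higher than counted from the separated molecules. Keep basis-set superposition in mind: with a double-zeta basis, partners that sit close use each other's basis functions, so the complex and the saddle point both come out a few kcal/mol too low relative to the separated molecules.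

The structures can stay fixed while the energy method changes. One set of structures, the saddle point and the minima on both sides as optimised at B3LYP-D3(BJ)/def2-SVP, gives a barrier in electronic energy above the separated molecules in the gas phase of 2.5 kcal/mol at B3LYP-D3(BJ)/def2-SVP, 8.3 kcal/mol at B3LYP/6-31G(d), 2.6 kcal/mol at PBE0-D3(BJ)/def2-SVP and 8.0 kcal/mol at ωB97M-V/def2-TZVP. Taking the geometry's own level as the reference, going from B3LYP-D3(BJ)/def2-SVP to B3LYP/6-31G(d)//B3LYP-D3(BJ)/def2-SVP, in electronic energy in the gas phase, raises the barrier, counted from the separated molecules, by 5.8 kcal/mol. In the second comparison, going from B3LYP-D3(BJ)/def2-SVP to PBE0-D3(BJ)/def2-SVP//B3LYP-D3(BJ)/def2-SVP, in electronic energy in the gas phase, moves the barrier, counted from the separated molecules, by 0.1 kcal/mol: the two values count as about the same.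

The path closes with a reaction energy of -111.5 kcal/mol in electronic energy between the minima at the two ends of the path at ωB97M-V/def2-TZVP//B3LYP-D3(BJ)/def2-SVP in the gas phase. The same path carries a reaction energy of -107.4 kcal/mol in electronic energy between the minima at the two ends of the path at B3LYP-D3(BJ)/def2-SVP in the gas phase. The step shows a reaction energy of -115.7 kcal/mol in electronic energy between the separate, relaxed molecules of the two sides at ωB97M-V/def2-TZVP//B3LYP-D3(BJ)/def2-SVP in the gas phase. The blind forecast of -79.0 kcal/mol for the reaction energy in electronic energy between the separate, relaxed molecules of the two sides at ωB97M-V/def2-TZVP//B3LYP-D3(BJ)/def2-SVP in the gas phase lies 36.7 kcal/mol over the calculated value.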